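Let us start with what the forecaster could see and what it could not. It had the two drawings, `NC1C[CH2:7][C:5](=O)[CH2:4][C:1]1=O` on the left and `NC1CCC1=O` with `C=C=O` on the right, the list of bonds that change, and the method. It had no energy, no length and no bond order from the calculation.

We can read the drawings ourselves. The reactant is a six-membered ring with two carbonyl groups, at C1 and at C5, and the methylene C4 sits between them. C7 is the methylene on the other side of C5. In the step C7-C1 forms, C4-C1 breaks and C7-C5 breaks. What is left of the ring is a four-membered ketone, and C4 and C5 leave as the two-carbon fragment with the oxygen of C5.

Now the forecaster's chain of thought. The forecaster reasoned that two carbon-carbon bonds are given up while only one is made. It reasoned that a relaxed ring would be traded for a small ring plus a cumulated fragment, so the products should lie high above the reactant. The forecaster thought the two carbonyl carbons and the amino group could help only slightly. It expected a very high barrier on those grounds. The forecaster inferred that the saddle point should look like the products, with C7-C5 expected to be largely broken and C7-C1 expected to be fairly well developed.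

We turn to the optimised saddle point, where the reacting atoms form a ring of four atoms, and we take the new bond as our starting question. The calculation puts C7-C1 at 1.99 Å at the transition state. The forecast of 2.05 Å for C7-C1 is 0.06 Å longer than the calculated value and counts as a hit. The bond that C7 gives up is our next question, and the structure has C7-C5 at 2.05 Å. On this distance, the forecast of 2.20 Å for C7-C5 is 0.15 Å longer than the calculated value and counts as a hit.

How far have the bonds come? A word on definitions is due here: bond orders are Wiberg bond orders in the IAO basis and charges are IAO charges, at B3LYP-D3(BJ)/def2-SVP. For the methylene between the two carbonyl groups, C4-C1 has covered 83% of the way to its product bond order at the transition state. For the migrating methylene we have two statements: C7-C5 has covered 63% of the way to its product bond order, and C7-C1 has covered 43% of the way to its product bond order. As a summary measure, on average the three forming and breaking bonds stand at 63% of their change in bond order. Regarding the position of the saddle point, the blind forecast that the transition state would be late holds: the saddle point is late.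

The energy is what remains on the board. Our convention: barriers are counted from the minimum at the reactant end of the path; unless something else is named they are given in electronic energy, in the gas phase, at M06-2X/def2-TZVP//B3LYP-D3(BJ)/def2-SVP. The products define a reaction energy of 41.0 kcal/mol in electronic energy between the minima at the two ends of the path at M06-2X/def2-TZVP//B3LYP-D3(BJ)/def2-SVP in the gas phase. The climb to the saddle point comes out as a barrier of 90.8 kcal/mol in electronic energy above the minimum at the reactant end of the path at M06-2X/def2-TZVP//B3LYP-D3(BJ)/def2-SVP in the gas phase. For that height, the blind forecast of 68.0 kcal/mol for the barrier in electronic energy above the minimum at the reactant end of the path at M06-2X/def2-TZVP//B3LYP-D3(BJ)/def2-SVP in the gas phase lies 22.8 kcal/mol under the calculated value.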